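In `[CH:8]#[N+:1][CH2-:5].CC(=O)OC[C:7]#[C:9]C>>CC(=O)OC[C:7]1=[C:9](C)[CH2:5][N:1]=[CH:8]1`, C5 is a methylene end with a formal negative charge, joined to the positively charged N1, and N1 is triply bonded to C8, which bears one hydrogen. On the other partner, C7 carries an acetoxymethyl group and C9 carries a methyl group, so neither alkyne carbon bears a hydrogen. The ester function sits one methylene away from C7. The step drawn here, read from left to right, is a 1,3-dipolar cycloaddition of a nitrile ylide to an alkyne. Two bonds form, C8-C7 and C5-C9, and C7-C9 and N1-C8 each drop to a double bond. The product holds a five-membered ring with one nitrogen.

The forecaster reasoned that the dipole is a strongly nucleophilic high-energy species with a small frontier-orbital gap to an ordinary alkyne, which should keep the intrinsic barrier low. The forecaster reasoned that an ester insulated by a methylene and a weakly donating methyl would give modest electronic acceleration. The two substituents should also add some resistance at the forming bonds, which would push the barrier above that of the bare parent pair. The forecaster reasoned that two pi bonds would be traded for two new carbon-carbon sigma bonds and that the separated charges of the ylide would be quenched. Both exchanges should make the reaction energy strongly negative.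

Barriers are counted from the separated molecules; unless something else is named they are given in electronic energy, in the gas phase, at ωB97M-V/def2-TZVP//B3LYP-D3(BJ)/def2-SVP. For this step the calculation arrives at a barrier of 9.0 kcal/mol in electronic energy above the separated molecules at ωB97M-V/def2-TZVP//B3LYP-D3(BJ)/def2-SVP in the gas phase. On the height of the saddle point, the blind forecast of 12.0 kcal/mol for the barrier in electronic energy above the separated molecules at ωB97M-V/def2-TZVP//B3LYP-D3(BJ)/def2-SVP in the gas phase lies 3.0 kcal/mol over the calculated value.

The same geometries serve for a series of other levels. The barrier in electronic energy above the separated molecules in the gas phase, always with the saddle point and the minima on both sides as optimised at B3LYP-D3(BJ)/def2-SVP, comes to 6.9 kcal/mol at B3LYP-D3(BJ)/def2-SVP, 8.3 kcal/mol at M06-2X/6-311+G(d,p), 6.0 kcal/mol at PBE0-D3(BJ)/def2-SVP, 9.3 kcal/mol at ωB97X-D/def2-SVP and 9.0 kcal/mol at ωB97M-V/def2-TZVP. Taking the levels in turn, set against B3LYP-D3(BJ)/def2-SVP, M06-2X/6-311+G(d,p)//B3LYP-D3(BJ)/def2-SVP raises the barrier, counted from the separated molecules, by 1.4 kcal/mol, both in electronic energy in the gas phase. Next, set against B3LYP-D3(BJ)/def2-SVP, PBE0-D3(BJ)/def2-SVP//B3LYP-D3(BJ)/def2-SVP moves the barrier, counted from the separated molecules, by 0.9 kcal/mol, which counts as about the same, both in electronic energy in the gas phase. The remaining functional completes the series: set against B3LYP-D3(BJ)/def2-SVP, ωB97X-D/def2-SVP//B3LYP-D3(BJ)/def2-SVP raises the barrier, counted from the separated molecules, by 2.4 kcal/mol, both in electronic energy in the gas phase.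

For the first solvent, going from the gas phase to a conductor-like polarizable continuum model of acetonitrile at B3LYP-D3(BJ)/def2-SVP, in electronic energy, raises the barrier, counted from the separated molecules, by 1.8 kcal/mol, and going from the gas phase to the SMD (solvation model based on density) continuum model of acetonitrile at B3LYP-D3(BJ)/def2-SVP, in electronic energy, raises the barrier, counted from the separated molecules, by 1.7 kcal/mol. For the second solvent, going from the gas phase to a conductor-like polarizable continuum model of toluene at B3LYP-D3(BJ)/def2-SVP, in electronic energy, moves the barrier, counted from the separated molecules, by 1.0 kcal/mol, which counts as about the same, and going from the gas phase to the SMD (solvation model based on density) continuum model of toluene at B3LYP-D3(BJ)/def2-SVP, in electronic energy, raises the barrier, counted from the separated molecules, by 1.1 kcal/mol.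

From the saddle point the path runs on to `CC(=O)OCC1=C(C)CN=C1`. The step has a reaction energy of -88.7 kcal/mol in electronic energy between the minima at the two ends of the path at B3LYP-D3(BJ)/def2-SVP in the gas phase. The same path has a reaction energy of -92.5 kcal/mol in electronic energy between the minima at the two ends of the path at ωB97M-V/def2-TZVP//B3LYP-D3(BJ)/def2-SVP in the gas phase. The two sides have a reaction energy of -96.4 kcal/mol in electronic energy between the separate, relaxed molecules of the two sides at ωB97M-V/def2-TZVP//B3LYP-D3(BJ)/def2-SVP in the gas phase. The blind forecast of -66.0 kcal/mol for the reaction energy in electronic energy between the separate, relaxed molecules of the two sides at ωB97M-V/def2-TZVP//B3LYP-D3(BJ)/def2-SVP in the gas phase lies 30.4 kcal/mol over the calculated value.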